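`CC(C)/[CH:3]=[S+:2]/[O-:4].C[CH:7]=[CH2:5]>>CC(C)[C@H:3]1[S:2][O:4][CH2:5][C@@H:7]1C`

`CC(C)/[CH:3]=[S+:2]/[O-:4].FC(F)(F)C(F)(F)[CH:7]=[CH2:5]>>CC(C)[C@H:3]1[S:2][O:4][CH2:5][C@@H:7]1C(F)(F)C(F)(F)F`

Read from left to right, both reactions drawn here are of one class: each is a 1,3-dipolar cycloaddition of a sulfine (a thiocarbonyl oxide) to an alkene.

The single change between the two structures lies on the alkene: the methyl member carries a methyl group on C7, and the pentafluoroethyl member carries a pentafluoroethyl group on that same atom. This group is bound to C7 through a carbon bearing two fluorines, which is joined to a terminal carbon bearing three. C7 gains a bond in the reaction, so the changed group sits directly on a reacting atom. In both members C7 also bears one hydrogen, and C5 is the methylene end of the alkene, which in the methyl member is propene. Both reactions share one sulfine: C3 bears one hydrogen and an isopropyl group and is doubly bonded to S2, which carries a formal positive charge, and S2 is bonded to O4, which carries a formal negative charge. In both members two bonds form: C3-C7 joins the sulfine carbon to the substituted alkene carbon, and O4-C5 joins the oxygen to the methylene end. C3-S2 drops to a single bond, and C7-C5 drops to a single bond. Each product is a neutral five-membered ring running through C3, S2, O4, C5 and C7, with sulfur and oxygen adjacent. The isopropyl group stays on C3, the varied group stays on C7, and both atoms are stereocentres as drawn.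

One set of geometries, from B3LYP-D3(BJ)/def2-SVP, serves both levels; at 1.0 kcal/mol or less a gap counts as too close to call; the two barriers have the same kind of zero: the separated molecules; electronic energy and the gas phase apply to every barrier here. The methyl member comes to a barrier of 11.6 kcal/mol at B3LYP-D3(BJ)/def2-SVP, the pentafluoroethyl member to one of 5.9 kcal/mol; between the two lies a gap of 5.7 kcal/mol, the pentafluoroethyl member being the lower. The methyl member's barrier stands at 19.9 kcal/mol and the pentafluoroethyl member's at 17.1 kcal/mol at B3LYP-D3(BJ)/def2-TZVP: the pentafluoroethyl member has the lower barrier, by 2.8 kcal/mol. The methyl member's barrier moves by +8.3 kcal/mol from B3LYP-D3(BJ)/def2-SVP to B3LYP-D3(BJ)/def2-TZVP, the pentafluoroethyl member's by +11.2 kcal/mol; with its sign, as the pentafluoroethyl member's barrier less the methyl member's, the gap reads -5.7 kcal/mol and then -2.8 kcal/mol: a move of 2.9 kcal/mol. Over 436 counted pairs, made of 356 reactions of this class, the same change of level moves a barrier by 9.1 kcal/mol in the median and a pair's gap by 0.9 kcal/mol, sizes without sign; eight of ten gaps move by 1.5 kcal/mol or less; 297 of the pairs have a gap that is called at B3LYP-D3(BJ)/def2-SVP: at B3LYP-D3(BJ)/def2-TZVP the order is kept in 243 of these, turned round in none and too close to call in 54; the count takes in this pair too. Should a further pair of this class come up, what the gap is at B3LYP-D3(BJ)/def2-SVP serves as the estimate at B3LYP-D3(BJ)/def2-TZVP, and eight of ten stay within 1.5 kcal/mol of that; a barrier by itself moves by 9.1 kcal/mol in the median, at least twice as far as a gap (0.9 kcal/mol); what is counted is what the change of level does to a pair's gap, not the error of either level. The gap of this pair moves by 2.9 kcal/mol, which lies beyond the 1.5 kcal/mol that covers eight cases of ten; the pentafluoroethyl member has the lower barrier at B3LYP-D3(BJ)/def2-SVP and at B3LYP-D3(BJ)/def2-TZVP alike: the order holds.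

How often such an estimate holds was counted on some computed cases of the class; for further cases it may hold less often.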